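`CC[C:2]1=[CH:4][CH:8]=[CH:1]C1.N#C[C:9]#[C:3]C#N`

Which bonds have to be made between C2 and C9 and between C1 and C3, and what has to give way at C2-C4, C8-C1 and C9-C3 while C4-C8 changes as well? The step is drawn as `CC[C:2]1=[CH:4][CH:8]=[CH:1]C1.N#C[C:9]#[C:3]C#N>>CC[C@@:2]12C[C@@H:1]([CH:8]=[CH:4]1)[C:3](C#N)=[C:9]2C#N`. The step drawn here, read from left to right, is a Diels-Alder reaction with an alkyne as the dienophile.

What are the two molecules? The diene `CC[C:2]1=[CH:4][CH:8]=[CH:1]C1` is a cyclopentadiene with an ethyl group on the ring. Its ring has five carbon atoms. C2-C4 and C8-C1 are its double bonds, joined by the single bond C4-C8, and the fifth ring atom is a methylene group that links C1 to C2. The alkyne `N#C[C:9]#[C:3]C#N` is a chain of carbon atoms with the triple bond C9-C3 at its centre.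

What sits at the reacting atoms? C2 bears the ethyl group and the ring methylene. C1 bears a hydrogen and the ring methylene. C4 and C8 bear one hydrogen each. C9 and C3 each bear a cyano group.

Which bonds change? Two bonds form: C2-C9 joins the diene end with the ethyl group to one alkyne carbon, and C1-C3 joins the other diene end to the other alkyne carbon. C9-C3 drops to a double bond. C2-C4 and C8-C1 each drop to a single bond, and C4-C8 rises to a double bond. At the saddle point the reacting atoms C2, C9, C3, C1, C8 and C4 form a ring of six atoms.

What is new in the product `CC[C@:2]12[CH:4]=[CH:8][C@H:1](C1)[C:3](C#N)=[C:9]2C#N`? The molecule is now bicyclic, with the old ring methylene as a bridge between C1 and C2. C2 bears four carbon neighbours, and C1 bears its hydrogen and the new neighbour C3.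

Barriers from the separated molecules, in electronic energy, in the gas phase, on geometries optimised at B3LYP-D3(BJ)/def2-SVP. +4.1 kcal/mol: by so much this step's barrier moves from B3LYP-D3(BJ)/def2-SVP, 4.3 kcal/mol, to ωB97M-V/def2-TZVP, 8.4 kcal/mol. Among the 78 steps of its class computed alike the median move is +5.5 kcal/mol; between +3.9 kcal/mol and +7.8 kcal/mol lie eight of ten: this step lies inside that span. For a next step of this class computed alike: add the class's median to the barrier at B3LYP-D3(BJ)/def2-SVP and allow for 2.3 kcal/mol: so near the sum came to the barrier at ωB97M-V/def2-TZVP in eight of ten or more of these steps. Tried on this step: 9.8 kcal/mol expected, 8.4 kcal/mol found at ωB97M-V/def2-TZVP: off by 1.4 kcal/mol, inside the allowance.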